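The forecaster saw only the structures, the bonds that change, the level, the medium and what was asked; it saw no number of the calculation. Whatever could be said about energies and distances had to start from the drawn atoms. The reaction as drawn is `F/[CH:9]=[CH:3]/[CH:6]=[CH2:5].C1CC([CH:7]=[O:8])C1>>F[C@H:9]1[CH:3]=[CH:6][CH2:5][C@H:7](C2CCC2)[O:8]1`. As drawn, from left to right, this step is a hetero-Diels-Alder reaction of a diene with a heterodienophile. Partner A is `[CH2:5]=[CH:6]/[CH:3]=[CH:9]/F`, which bears C3, C5, C6 and C9, and partner B is `[O:8]=[CH:7]C1CCC1`, which bears C7 and O8.

In partner A a fluorine stands on C9, at one end of the four-carbon chain, and C5 is the methylene end at the other. C3 and C6 are the two inner carbons of that chain. In partner B the cyclobutyl group stands on C7, the carbon of the carbon-oxygen double bond. C5-C7 forms, C9-O8 forms, and a six-membered ring holding O8 closes. C6-C3 rises to a double bond. C5-C6 drops to a single bond, C3-C9 drops to a single bond and C7-O8 drops to a single bond. In the product, the fluorine and the cyclobutyl group stand on C9 and C7, the two ring carbons joined to O8.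

From these structures the forecaster reasoned that an aldehyde would be a poor partner for an ordinary diene. It argued that the carbon-oxygen double bond was strong and that no strong acceptor or catalyst would activate it. The barrier should therefore stand above that of carbon-carbon cycloadditions with activated partners. The forecaster reasoned that the lone pairs on fluorine would donate into the chain and build up electron density at C5. C5 should therefore attack C7 first, and the bond from C9 to O8 should lag. The forecaster thought that C9 would be somewhat reluctant to pyramidalise early on. It expected C5-C7 to be short at the transition state and C9-O8 to be considerably longer. The forecaster concluded that with one bond well advanced and the other barely begun the transition state would be central overall.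

The calculation locates a saddle point with a single imaginary frequency of 502i cm-1, and along the path the bonds change in one stage. The two new bonds are the place to begin. The optimised structure has C5-C7 at 2.07 Å at the transition state. The forecast of 2.05 Å for C5-C7 is 0.02 Å shorter than the calculated value and counts as a hit. For the other new bond, the same structure has C9-O8 at 2.02 Å. The forecast of 2.45 Å for C9-O8 is 0.43 Å longer than the calculated value. The path ends with C5-C7 at 1.53 Å at the product end of the path and C9-O8 at 1.38 Å. Of the stretching of the two forming bonds in the imaginary mode, C5-C7 makes up 64%, and of the stretching of the two forming bonds in the imaginary mode, C9-O8 makes up 36%.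

How far the bonding has moved is a question of bond orders, and the charges are IAO charges and the bond orders are of Wiberg's kind, in the IAO basis, at B3LYP-D3(BJ)/def2-SVP. The chain of partner A carries C6-C3 with a bond order of 1.42 at the transition state, C5-C6 with a bond order of 1.42 and C3-C9 with a bond order of 1.41. In partner B the carbonyl stands with C7-O8 with a bond order of 1.44. The bond order of C5-C7 at the transition state, 0.45, is larger than that of C9-O8, 0.32. C5-C7 has covered 45% of the way to its product bond order at the transition state, and C9-O8 has covered 31% of the way to its product bond order. On average the two forming bonds stand at 38% of their change in bond order. The blind forecast that the transition state would be central does not hold: the transition state is early.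

The next question is how much charge has passed between the molecules. At this point partner A has given up 0.19 e of charge at the transition state, and partner B has taken up 0.19 e of charge at the transition state. At the end of the chain, C9 has a charge of 0.16 e on C9 at the reactant end of the path and a charge of 0.30 e on C9 at the transition state. The carbonyl carbon C7 has a charge of 0.27 e on C7 at the reactant end of the path and a charge of 0.17 e on C7 at the transition state, and O8 has a charge of -0.39 e on O8 at the reactant end of the path and a charge of -0.46 e on O8 at the transition state. The separate partners have orbitals to compare as well. Partner A has the HOMO of partner A at -6.5 eV at B3LYP-D3(BJ)/def2-SVP and the LUMO of partner A at -0.9 eV at B3LYP-D3(BJ)/def2-SVP. Partner B has the HOMO of partner B at -6.9 eV at B3LYP-D3(BJ)/def2-SVP and the LUMO of partner B at -0.8 eV at B3LYP-D3(BJ)/def2-SVP. The gap from the HOMO of partner B to the LUMO of partner A at B3LYP-D3(BJ)/def2-SVP, 6.0 eV, is larger than the gap from the HOMO of partner A to the LUMO of partner B at B3LYP-D3(BJ)/def2-SVP, 5.7 eV.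

What remains is the energy. What follows is electronic energy with zero-point energy at ωB97M-V/def2-TZVP on geometries from B3LYP-D3(BJ)/def2-SVP in the gas phase, with each barrier counted from the separated molecules, wherever nothing else is named. This step's numbers are for its exo transition state. The whole step comes with a -31.7 kcal/mol reaction energy at ωB97M-V/def2-TZVP//B3LYP-D3(BJ)/def2-SVP in the gas phase, in electronic energy with zero-point energy, between the separate, relaxed molecules of the two sides. The climb to the saddle point can be divided by partner: the 24.6 kcal/mol of electronic energy to distort partner A, the 13.3 kcal/mol of electronic energy to distort partner B and the electronic interaction energy of -19.9 kcal/mol between them add up to the barrier of 18.0 kcal/mol in electronic energy above the separated molecules at B3LYP-D3(BJ)/def2-SVP in the gas phase. The electronic distortion energy of partner B at B3LYP-D3(BJ)/def2-SVP in the gas phase, 13.3 kcal/mol, is smaller than that of partner A, 24.6 kcal/mol. Going from the gas phase to a conductor-like polarizable continuum model of acetonitrile at B3LYP-D3(BJ)/def2-SVP, in electronic energy, raises the barrier, counted from the separated molecules, by 1.2 kcal/mol. Going from the gas phase to the SMD (solvation model based on density) continuum model of toluene at B3LYP-D3(BJ)/def2-SVP, in electronic energy, moves the barrier, counted from the separated molecules, by 0.7 kcal/mol: the two values count as about the same. The last comparison runs across functionals. One set of structures, the saddle point and the minima on both sides as optimised at B3LYP-D3(BJ)/def2-SVP, gives a barrier in electronic energy with zero-point energy above the separated molecules in the gas phase of 20.0 kcal/mol at B3LYP-D3(BJ)/def2-SVP, 19.4 kcal/mol at B3LYP-D3(BJ)/6-31G(d), 23.8 kcal/mol at M06-2X/6-311+G(d,p), 20.5 kcal/mol at PBE0-D3(BJ)/def2-TZVP and 24.8 kcal/mol at ωB97M-V/def2-TZVP. The blind forecast of 26.0 kcal/mol for the barrier in electronic energy with zero-point energy above the separated molecules at ωB97M-V/def2-TZVP//B3LYP-D3(BJ)/def2-SVP in the gas phase lies 1.2 kcal/mol over the calculated value and counts as a hit.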